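The bonds to be made and broken carry their atom labels in the reaction: `CS[C:5](=[S:1])[O:3][CH2:6][C@@H:8](C)F>>CS[C:5]([SH:1])=[O:3].C[C:8](F)=[CH2:6]`. As drawn, from left to right, this step is a Chugaev elimination. H8-S1 is the new bond on the product side, while H8-C8 and C6-O3 are gone. The left side is a single molecule, `CS[C:5](=[S:1])[O:3][CH2:6][C@@H:8](C)F`, a dithiocarbonate whose C5 is doubly bonded to the sulfur S1 and singly to the oxygen O3, and which also bears a methylthio group. C6 is the methylene carbon between O3 and C8. C8 is a stereocentre that holds H8, a fluorine and a methyl group. The right side has two molecules. One is `CS[C:5](=[O:3])[SH:1]`, in which S1 carries the former H8 as a thiol sulfur. In this molecule C5-S1 drops to a single bond and O3-C5 rises to a double bond, which makes a carbonyl group at C5. The other is `[CH2:6]=[C:8](C)F`, a fluorinated propene. Here C8-C6 rises to a double bond, and C8 is no longer a stereocentre. For both reaction energies the reactant side's energy is taken off the product side's: a difference between the separate, relaxed molecules of the two sides; the level is B3LYP-D3(BJ)/def2-SVP in the gas phase, for geometries and harmonic frequencies too; the class is one in which one molecule becomes two; free energies are for ideal gases at 298.15 K, each species at 1 atm. This step's reaction energy is 10.7 kcal/mol in electronic energy and -7.1 kcal/mol in free energy: a correction of -17.8 kcal/mol. The entropy term alone comes to -13.1 kcal/mol: two molecules move and turn freely where one did, and what was vibration is now free motion; zero-point energy and thermal enthalpy make up the other -4.7 kcal/mol of the correction. Over all 8,144 computed steps in which one molecule becomes two, whatever their class, none larger than 24 non-hydrogen atoms, around a median of -15.1 kcal/mol, four in five of the corrections lie from -17.1 kcal/mol to -13.3 kcal/mol; a step of an unknown class can go by this: take 15.1 kcal/mol off its electronic reaction energy, give or take 2.0 kcal/mol. That margin comes from the steps counted, most of which lose a small molecule, and does not hold for every class: many steps that split a molecule take off about 18 kcal/mol. Narrowed to this class (152 counted steps) the median correction is -18.1 kcal/mol and four in five fall between -19.3 kcal/mol and -17.2 kcal/mol; this step lies inside that range. For a further step of the class: take 18.1 kcal/mol off its electronic reaction energy to obtain the one in free energy; margin 1.2 kcal/mol, as far as that range reaches from the median; such a margin covers the correction alone and says nothing of how accurate either reaction energy is. Worked on this step, the rule by the count of molecules gives -4.4 kcal/mol; computed: -7.1 kcal/mol; 2.7 kcal/mol apart, outside the count's margin of 2.0 kcal/mol. By the class's median, 10.7 kcal/mol less 18.1 kcal/mol, the estimate for this step is -7.4 kcal/mol: a gap of 0.3 kcal/mol to the computed -7.1 kcal/mol, inside the class's margin of 1.2 kcal/mol; here the class's rule comes nearer.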